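A: Start with `N[c:2]1[n:5]o[cH:7][cH:4]1`. It is a five-membered ring that holds an oxygen and the nitrogen N5 side by side. C2 carries an amino group and is bonded to N5 and to C4. C7 is a ring carbon with one hydrogen, bonded to the oxygen and to C4.

B: And the product?

A: `N[C:2]1=[CH:4][C@@H:7]2O[N:5]12`. The bond N5-C7 forms across the ring, and nothing breaks. N5, the oxygen and C7 then make a three-membered ring, and C2, C4, C7 and N5 make a four-membered ring fused to it.

B: What happens to the drawn double bonds?

A: C2-C4 rises to a double bond. C7-C4 drops to a single bond, and C2-N5 drops to a single bond as well. The amino group ends up on one end of the new double bond.

B: What would one expect from the drawings alone?

A: The forecaster reasoned that the closure would cost the ring its planar conjugation while two small rings are built. It expected the amino group to give no help to the forming bond. The forecaster concluded that the climb should be steep and set its guess for the barrier on that reasoning. With nothing gained on the product side, the transition state should sit close to the bicyclic product, it argued. The forecaster pictured ring closure and bond formation as a single motion, so the path should run in one stage.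

B: Then follow the path. What are the conventions?

A: For the energies, barriers are counted from the minimum at the reactant end of the path; unless something else is named they are given in electronic energy, in the gas phase, at B3LYP-D3(BJ)/def2-SVP. For the bonds, bond orders are Wiberg bond orders in the IAO basis and charges are IAO charges.

B: Where do N5 and C7 stand at the start of the stretch?

A: The calculation places them like this: 2% into the stretch of the path in which the bonds change, the electronic energy at B3LYP-D3(BJ)/def2-SVP in the gas phase stands at 89.8 kcal/mol above the minimum at the reactant end of the path; N5-C7 is 1.94 Å long (bond order 0.20).

B: How high is the top?

A: The calculation gives a barrier of 93.7 kcal/mol in electronic energy above the minimum at the reactant end of the path at B3LYP-D3(BJ)/def2-SVP in the gas phase. On the same geometries it gives a barrier of 90.9 kcal/mol in electronic energy above the minimum at the reactant end of the path at ωB97M-V/def2-TZVP//B3LYP-D3(BJ)/def2-SVP in the gas phase.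

B: And the guess for that height?

A: On the height, the blind forecast of 58.0 kcal/mol for the barrier in electronic energy above the minimum at the reactant end of the path at B3LYP-D3(BJ)/def2-SVP in the gas phase came out 35.7 kcal/mol too low.

B: Where on the stretch does the top lie?

A: By the calculation, the transition state lies at 22% of the stretch of the path in which the bonds change. On its position, the blind forecast that the transition state would be late does not hold: judged by how far the bond changes have come, the transition state is early.

B: Now look at the new bond beyond the top, on the product side.

A: There the calculation gives the following state of the bicycle: 73% into the stretch of the path in which the bonds change, the electronic energy at B3LYP-D3(BJ)/def2-SVP in the gas phase stands at 82.0 kcal/mol above the minimum at the reactant end of the path; N5-C7 is 1.63 Å long (bond order 0.83).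

B: Do the bond changes come in separate episodes?

A: On the shape of the path, the blind forecast that the path would run in one stage holds: along the path the bonds change in one stage.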